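Notes to self, two cycloadditions. The phenyl member: `C[C:8]#[N+:7][CH2-:2].C[C:1]#[C:6]c1ccccc1>>C[C:8]1=[N:7][CH2:2][C:1](C)=[C:6]1c1ccccc1`. The ethyl member: `C[C:8]#[N+:7][CH2-:2].CC[C:6]#[C:1]C>>CC[C:6]1=[C:1](C)[CH2:2][N:7]=[C:8]1C`.

Read from left to right, both reactions drawn here are of one class: each is a 1,3-dipolar cycloaddition of a nitrile ylide to an alkyne.

The single change between the two drawings is the group on C6: a phenyl ring in the phenyl member, an ethyl chain in the ethyl member. C6 is itself a reacting atom, one end of the alkyne, and it gains a bond in the cycloaddition, so the varied group stands directly on a bond-forming carbon. Everything else is shared. The ylide is the same molecule in both: a methyl group on C8, C8 triple-bonded to N7, which carries the formal plus charge, and N7 bonded to C2, a methylene end with the formal minus charge. The alkyne has its triple bond between C6 and C1, and a methyl group on C1. Two bonds form, C8-C6 and C2-C1, and none breaks as drawn. C6-C1, triple in the alkyne, is drawn double in the product.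

Each product is a neutral five-membered ring holding one nitrogen and four carbons. In it, one double bond joins C8 to the ring nitrogen, and C2 is a methylene between N7 and C1. The two methyl groups and the varied group sit on the ring as substituents.

Every barrier below is computed at B3LYP-D3(BJ)/def2-SVP in the gas phase; one set of geometries, from B3LYP-D3(BJ)/def2-SVP, serves both kinds of energy, and the harmonic frequencies come from there too; at 1.0 kcal/mol or less a gap counts as too close to call; the two barriers have the same kind of zero: the separated molecules; the free energies are for 298.15 K, each molecule taken as an ideal gas at 1 atm; the free energy, unlike the electronic energy, counts that two separate molecules give up free motion to reach one saddle point.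

The phenyl member comes to a barrier of 6.7 kcal/mol in electronic energy, the ethyl member to one of 8.9 kcal/mol: the two lie 2.2 kcal/mol apart, and the phenyl member has the lower barrier.

In free energy the barrier is 19.3 kcal/mol for the phenyl member and 22.1 kcal/mol for the ethyl member: the two lie 2.8 kcal/mol apart, and the phenyl member has the lower barrier.

Going from electronic energy to free energy, the barrier of the phenyl member moves by +12.6 kcal/mol, that of the ethyl member by +13.2 kcal/mol; the gap, the ethyl member's barrier less the phenyl member's, goes from +2.2 kcal/mol to +2.8 kcal/mol: a move of 0.6 kcal/mol.

With 242 pairs of 245 reactions of this class counted, barriers move by 12.3 kcal/mol in the median, gaps by 0.5 kcal/mol, each taken without its sign; in eight of ten pairs the gap moves by 1.0 kcal/mol at most; where the gap is called in electronic energy, in 167 pairs, the order holds in free energy in 147, turns in 1 and is too close to call in 19; the class's count takes in this pair too.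

If a further pair of this class is in question, the gap in electronic energy stands for the gap in free energy, give or take 1.0 kcal/mol in eight cases of ten; the barriers themselves move at least twice as far: 12.3 kcal/mol in the median against 0.5 kcal/mol; these numbers are on the change of the kind of energy alone, not on how true the harmonic treatment is.

For this pair the gap's move is 0.6 kcal/mol: within the 1.0 kcal/mol that covers eight cases of ten; the order of the two holds, with the phenyl member the lower in electronic energy as in free energy.

How often such an estimate holds was counted on some computed cases of the class; for further cases it may hold less often.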